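`C[N:9]=[CH2:4].N[C:8](O)=[CH2:6]`

C4-C6, N9-C8, C8-C6 and C4-N9 are the bonds in question in `C[N:9]=[CH2:4].N[C:8](O)=[CH2:6]>>C[N:9]1[CH2:4][CH2:6][C:8]1(N)O`. The steps of one class all share one pattern of changing bonds between the same elements; in this step a carbon-carbon bond forms, a carbon-nitrogen bond forms, a carbon-carbon double bond becomes a single bond and a carbon-nitrogen double bond becomes a single bond; the members are steps that start from two molecules, taken from a public data set and computed anew. Membership goes by the changing bonds and by which of them share an atom, not by what else the molecules bear; the largest member has 10 non-hydrogen atoms.

Now the partners, written out for later me. One is an imine with three non-hydrogen atoms: N9 carries a methyl group and has a double bond to C4, and C4 is a methylene end with two hydrogens. The other is an alkene with four non-hydrogen atoms. Its C6 is a methylene end with two hydrogens. Its C8 has no hydrogen at all and carries an amino group and a hydroxyl group. Bond making: C4-C6 forms between the two methylene ends, and N9-C8 forms between the imine nitrogen and the carbon with the amino and hydroxyl groups. In the same step C8-C6 drops to a single bond and C4-N9 drops to a single bond. New in the product is a four-membered ring of N9, C4, C6 and C8. N9 now has three single bonds to carbon: its methyl group, C4 and C8. C8 now bears two nitrogens and an oxygen, namely N9, the amino nitrogen and the hydroxyl oxygen, with C6 as its fourth neighbour.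

On geometries from B3LYP-D3(BJ)/def2-SVP throughout: electronic energies in the gas phase, with barriers from the separated molecules. From M06-2X/def2-TZVP to ωB97M-V/def2-TZVP this step's barrier goes from 43.2 kcal/mol to 41.9 kcal/mol: by -1.3 kcal/mol. Over 85 steps of the class, computed alike, that change has a median of -1.0 kcal/mol; its middle eight tenths run from -2.0 kcal/mol to -0.4 kcal/mol: this step lies inside that span. A next step of this class computed alike: its barrier at M06-2X/def2-TZVP plus the class's median, give or take 1.0 kcal/mol, is what to expect at ωB97M-V/def2-TZVP: it held in eight of ten or more of these steps. With nothing added this step's barriers at M06-2X/def2-TZVP and at ωB97M-V/def2-TZVP lie 1.3 kcal/mol apart; once the median is added the distance is 0.3 kcal/mol (the sum: 42.2 kcal/mol): within the allowance. This step belongs to the 85 steps counted.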